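`[CH:4]#[N+:1][CH2-:7].C/[CH:8]=[CH:3]/C`

Notes to self on a pair that differs in one group. Both members start from `[CH:4]#[N+:1][CH2-:7]`, with a formal plus on N1 and a formal minus on the methylene end C7, and C4 is tied to N1 by a triple bond. The alkene carbons are C8 and C3. C8 carries a methyl group in both members, and that stays fixed. C3 carries the group that varies: a second methyl group in `C/[CH:8]=[CH:3]/C`, a phenylthio group bound through sulfur in `C/[CH:8]=[CH:3]/Sc1ccccc1`. Two bonds form, C4-C8 and C7-C3, and C8-C3 drops to a single bond while C4-N1 drops to a double bond. The product `C[C@@H]1C=NC[C@H]1C` holds a five-membered ring. The change therefore sits directly on an atom that gains a bond.

The forecaster reasoned, probably mistakenly, that C7 would act as the nucleophilic end, which in a simple nitrile ylide is usually the nitrile carbon, here C4. It thought a plain dialkyl alkene would be a sluggish partner for such an end. The forecaster expected the sulfur on C3 to lower the acceptor orbital of the alkene and to stabilize the charge building at that atom. The forecaster concluded that the phenylthio member would have the lower barrier and guessed a figure for the gap.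

Energies are given in electronic energy at ωB97M-V/def2-TZVP//B3LYP-D3(BJ)/def2-SVP in the gas phase, unless something else is named, and a barrier is counted from the separated molecules. On the direction of the effect, the blind forecast that the phenylthio member would have the lower barrier holds: the barrier in electronic energy above the separated molecules at ωB97M-V/def2-TZVP//B3LYP-D3(BJ)/def2-SVP in the gas phase for the methyl member, 10.5 kcal/mol, is higher than that for the phenylthio member, 6.6 kcal/mol. The blind forecast of 2.0 kcal/mol for the gap by which the phenylthio member would lie below the other, both barriers taken in electronic energy above the separated molecules at ωB97M-V/def2-TZVP//B3LYP-D3(BJ)/def2-SVP in the gas phase, came out 1.9 kcal/mol too small, which counts as a hit. Across the pair, the barrier in electronic energy above the separated molecules at ωB97M-V/def2-TZVP//B3LYP-D3(BJ)/def2-SVP in the gas phase of the phenylthio member lies 3.9 kcal/mol below that of the methyl member.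

Now the two transition states, bond by bond. The bond orders are of Wiberg's kind, in the IAO basis, at B3LYP-D3(BJ)/def2-SVP. The transition state is early in both members. The varied group sits on C3. The bond to ask about now is C7-C3, which ends on that atom. C7-C3 at the transition state of the phenylthio member, 2.56 Å, is longer than that bond at the transition state of the methyl member, 2.44 Å. The other new bond is C4-C8, on the atom with the methyl group in both members. C4-C8 at the transition state of the methyl member, 2.41 Å, is longer than that bond at the transition state of the phenylthio member, 2.32 Å. Within the phenylthio member, C4-C8 at the transition state of the phenylthio member, 2.32 Å, is shorter than C7-C3, 2.56 Å. At the transition state of the methyl member, C7-C3 and C4-C8 are about equally far along. In bond order, the two members are about the same in the share of its change in bond order that C4-C8 has made and the share of its change in bond order that C7-C3 has made, all at the transition state. As for where the step ends, the reaction energy in electronic energy between the separate, relaxed molecules of the two sides at ωB97M-V/def2-TZVP//B3LYP-D3(BJ)/def2-SVP in the gas phase for the methyl member, -74.9 kcal/mol, and that for the phenylthio member, -74.9 kcal/mol, are about the same.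

Does the C7-C3 distance at the transition state go along with the barrier in this pair?

In this pair the lower barrier in electronic energy above the separated molecules at ωB97M-V/def2-TZVP//B3LYP-D3(BJ)/def2-SVP in the gas phase goes with the longer C7-C3 distance at the transition state.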